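`CO[C@:9]1(C)[CH2:3][CH:4]=[N:1]1`

Student: What happens to this ring opening when the group on C9 is changed from 4-pyridyl to methoxy?

Tutor: Let us begin with the bonds, and read them off the drawn reaction of the methoxy member, `CO[C@:9]1(C)[CH2:3][CH:4]=[N:1]1>>CO/[C:9](C)=[N:1]/[CH:4]=[CH2:3]`. One bond has to break, C3-C9, and no new bond has to be made between atoms that were apart. Around it, C3-C4 rises to a double bond, N1-C9 rises to a double bond, and C4-N1 drops to a single bond. The reactant is a four-membered ring, and the product is an open chain.

The methoxy member starts from `CO[C@:9]1(C)[CH2:3][CH:4]=[N:1]1`, and the 4-pyridyl member starts from `C[C@@:9]1(c2ccncc2)[CH2:3][CH:4]=[N:1]1`. Both carry a methyl group on C9 as well. The group that differs stands directly on C9, an atom that loses a bond in this step.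

A few questions are open, then. How high is the barrier in each member? What does each transition state look like around C3-C9? Where does each step end?

Take the barrier, and fix the convention for it: barriers are counted from the reactant at its lowest located minimum; unless something else is named they are given in electronic energy, in the gas phase, at ωB97M-V/def2-TZVP//B3LYP-D3(BJ)/def2-SVP. Going from the 4-pyridyl member to the methoxy member lowers the barrier in electronic energy above the reactant at its lowest located minimum at ωB97M-V/def2-TZVP//B3LYP-D3(BJ)/def2-SVP in the gas phase by 10.7 kcal/mol, from 36.7 kcal/mol to 26.0 kcal/mol.

Now to the transition states, one member beside the other, with one more convention: by bond order is meant the Wiberg bond order in the IAO basis, by charge the IAO charge, at B3LYP-D3(BJ)/def2-SVP. The transition state is central in both members. The varied group sits on one end of C3-C9, and that is the bond to measure. How long is it at this point? C3-C9 at the transition state of the methoxy member, 2.09 Å, is shorter than that bond at the transition state of the 4-pyridyl member, 2.17 Å.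

Next come the two ends of that bond. What charge does the methylene end carry? At C3, the charge on C3 at the transition state of the methoxy member, -0.42 e, is more negative than that at the transition state of the 4-pyridyl member, -0.36 e. And the end that bears the varied group? At C9, the charge on C9 at the transition state of the 4-pyridyl member, 0.19 e, is more negative than that at the transition state of the methoxy member, 0.37 e.

Now the end of the path: where does each step finish, once the chain is open? The reaction energy in electronic energy between the separate, relaxed molecules of the two sides at ωB97M-V/def2-TZVP//B3LYP-D3(BJ)/def2-SVP in the gas phase for the methoxy member, -15.5 kcal/mol, is lower than that for the 4-pyridyl member, -4.7 kcal/mol.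

And the C3-C9 distance at the transition state: does it go along with the barrier in this pair?

In this pair the lower barrier in electronic energy above the reactant at its lowest located minimum at ωB97M-V/def2-TZVP//B3LYP-D3(BJ)/def2-SVP in the gas phase goes with the shorter C3-C9 distance at the transition state.

One comparison remains: the barrier in electronic energy above the reactant at its lowest located minimum at B3LYP-D3(BJ)/def2-SVP in the gas phase for the 4-pyridyl member, 31.6 kcal/mol, is higher than that for the methoxy member, 22.5 kcal/mol.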